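In `COC(=O)[N-:9][N+:2](C)=[CH2:7].O=C[CH:6]=[CH2:1]>>COC(=O)[N:9]1[N:2](C)[CH2:7][CH2:1][C@@H:6]1C=O`, which bonds have to be made and broken: what becomes of C7-C1, N9-C6, C7-N2 and C1-C6?

As drawn, from left to right, this step is a 1,3-dipolar cycloaddition of an azomethine imine to an alkene.

What does the first molecule bring to the step? In `COC(=O)[N-:9][N+:2](C)=[CH2:7]` a chain of three atoms runs C7, N2, N9. C7 is a methylene end, joined by a double bond to N2. N2 carries a methyl group and the formal positive charge. N9 carries the formal negative charge and a methoxycarbonyl group, attached through its carbonyl carbon.

What does the second molecule bring? In `O=C[CH:6]=[CH2:1]` a double bond joins C1 and C6. C1 is a methylene end. C6 bears one hydrogen and a formyl group.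

Which atom meets which? C7-C1 forms, a new bond between the two methylene ends. N9-C6 forms, a new bond between the nitrogen that bears the methoxycarbonyl group and the carbon that bears the formyl group.

What happens to the two double bonds? C7-N2 drops to a single bond, and C1-C6 drops to a single bond. Each pair of atoms stays bonded.

What is new in the product? `COC(=O)[N:9]1[C@@H:6](C=O)[CH2:1][CH2:7][N:2]1C` holds a five-membered ring of N9, N2, C7, C1 and C6. N2 and N9 are neutral as drawn, and C6 is a stereocentre, drawn with one configuration.

What shape does the transition state of this step have? It is the exo transition state, with the formyl group s-cis to the reacting C1-C6 double bond.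

The geometries come from B3LYP-D3(BJ)/def2-SVP; the barriers, electronic energies in the gas phase, count from the complex of the two partners. The barriers here count from the complex to which the two molecules first bind: at B3LYP-D3(BJ)/def2-SVP it lies 9.4 kcal/mol below them, and from them the barrier would read -4.5 kcal/mol, a negative number. One caution: in a basis of this size each partner borrows the other's basis functions once the two are close, which lowers the complex and the transition state by a few kcal/mol against the separated molecules (basis-set superposition).

The barrier of this step: 4.9 kcal/mol at B3LYP-D3(BJ)/def2-SVP; 6.7 kcal/mol at B3LYP-D3(BJ)/def2-TZVP; the move, +1.8 kcal/mol. Among the 133 steps of its class computed alike the median move is +2.3 kcal/mol; between +1.6 kcal/mol and +2.9 kcal/mol lie eight of ten: this step lies inside that span. Add the class's median to a barrier at B3LYP-D3(BJ)/def2-SVP: in eight of ten or more of these steps the sum lay within 0.7 kcal/mol of the barrier at B3LYP-D3(BJ)/def2-TZVP; on a next step of the class allow for as much. For this step the sum is 7.2 kcal/mol and the barrier at B3LYP-D3(BJ)/def2-TZVP 6.7 kcal/mol: 0.5 kcal/mol apart, within the allowance; with nothing added the two barriers lie 1.8 kcal/mol apart; this step is itself among the 133 steps counted.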